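The forecaster could see the drawn structures, the bonds that change, the level and the medium, and it could see no number of the calculation. The reaction as drawn is `C=C[N:4]=[N+:5]=[N-:2].COC[C:8](C)=[CH2:1]>>C=C[N:4]1[N:5]=[N:2][C@@:8](C)(COC)[CH2:1]1`. As drawn, from left to right, this step is a 1,3-dipolar cycloaddition of an azide to an alkene. Of the two molecules, partner A is `C=C[N:4]=[N+:5]=[N-:2]`, which bears N2, N4 and N5, and partner B is `[CH2:1]=[C:8](C)COC`, which bears C1 and C8. Two bonds form: N4-C1 joins the azide nitrogen that bears the vinyl group to the methylene carbon C1, and N2-C8 joins the terminal nitrogen to C8, which carries the methyl and the methoxymethyl groups. N4-N5 drops to a single bond, C1-C8 drops to a single bond, and the ring that closes holds five atoms: N4, N5, N2, C8 and C1.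

The forecaster reasoned that the barrier would be set by the cost of bending the azide and pyramidalizing the alkene carbons against the gain from the two forming bonds. It judged that neither partner had a strongly polarized frontier orbital and that the groups on C8 were only weakly donating. It concluded that the step would be sluggish. The forecaster expected the two forming bonds to be unequal. It reasoned that the approach to C8 would be impeded, since C8 carried two substituents and C1 was a plain methylene. From this the forecaster expected N4-C1 to be noticeably shorter at the transition state, and it expected N2-C8 to be longer. Both distances were expected to stay well beyond product bond lengths. The azide should still be fairly close to linear. The forecaster concluded that the transition state would be central.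

Energies now enter the account: unless the sentence names something else, read every energy as electronic energy at ωB97M-V/def2-TZVP on geometries from B3LYP-D3(BJ)/def2-SVP in the gas phase and every barrier as measured from the separated molecules. The structure between the two sides is a saddle point with a single imaginary frequency of 338i cm-1. The path runs in one stage. Two continuum media are the next test of the height of this saddle point. Going from the gas phase to the SMD (solvation model based on density) continuum model of acetonitrile at B3LYP-D3(BJ)/def2-SVP, in electronic energy, moves the barrier, counted from the separated molecules, by 1.0 kcal/mol: the two values count as about the same. Going from the gas phase to the SMD (solvation model based on density) continuum model of toluene at B3LYP-D3(BJ)/def2-SVP, in electronic energy, lowers the barrier, counted from the separated molecules, by 1.2 kcal/mol. The functionals and basis sets come next. One set of structures, the saddle point and the minima on both sides as optimised at B3LYP-D3(BJ)/def2-SVP, gives a barrier in electronic energy above the separated molecules in the gas phase of 14.4 kcal/mol at B3LYP-D3(BJ)/def2-SVP, 17.8 kcal/mol at PBE0-D3(BJ)/def2-TZVP, 20.3 kcal/mol at ωB97X-D/6-311+G(d,p), 19.0 kcal/mol at ωB97X-D/def2-SVP and 21.2 kcal/mol at ωB97M-V/def2-TZVP. The blind forecast of 22.0 kcal/mol for the barrier in electronic energy above the separated molecules at ωB97M-V/def2-TZVP//B3LYP-D3(BJ)/def2-SVP in the gas phase was 0.8 kcal/mol too high, which counts as a hit. The far side of the step lies at a reaction energy of -35.2 kcal/mol between the separate, relaxed molecules of the two sides, in electronic energy at ωB97M-V/def2-TZVP//B3LYP-D3(BJ)/def2-SVP in the gas phase.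

The energy spent on deforming each molecule is a separate question. The electronic distortion energy of partner B at B3LYP-D3(BJ)/def2-SVP in the gas phase, 7.7 kcal/mol, is smaller than that of partner A, 21.6 kcal/mol. Set against these costs stands an electronic interaction energy of -15.0 kcal/mol between the two distorted partners at the transition state at B3LYP-D3(BJ)/def2-SVP in the gas phase.

The geometry of the new ring comes into view with its two forming bonds. The optimised saddle point has an N4-C1 distance of 2.17 Å at the transition state. The forecast of 2.15 Å for N4-C1 was 0.02 Å too short, which counts as a hit. The same structure has an N2-C8 distance of 2.15 Å. The forecast of 2.35 Å for N2-C8 was 0.20 Å too long. N4-C1 at the transition state, 2.17 Å, and N2-C8, 2.15 Å, are about the same. The finished ring has an N4-C1 distance of 1.46 Å at the product end of the path and an N2-C8 distance of 1.50 Å.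

The frontier orbitals of the separate molecules are the next thing to read. Partner A has the HOMO of partner A at -6.6 eV at B3LYP-D3(BJ)/def2-SVP and the LUMO of partner A at -1.1 eV at B3LYP-D3(BJ)/def2-SVP. Partner B has the HOMO of partner B at -7.0 eV at B3LYP-D3(BJ)/def2-SVP and the LUMO of partner B at 0.2 eV at B3LYP-D3(BJ)/def2-SVP. The gap from the HOMO of partner A to the LUMO of partner B at B3LYP-D3(BJ)/def2-SVP, 6.8 eV, is larger than the gap from the HOMO of partner B to the LUMO of partner A at B3LYP-D3(BJ)/def2-SVP, 5.9 eV. Electron distribution and bond strength at the saddle point enter next, and here by bond order is meant the Wiberg bond order in the IAO basis, by charge the IAO charge, at B3LYP-D3(BJ)/def2-SVP. Counted per molecule, partner B has given up 0.09 e of charge at the transition state, and partner A has taken up 0.09 e of charge at the transition state.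

How far the bonds have come is the remaining matter. The saddle point carries a bond order of 0.32 for N4-C1 at the transition state and a bond order of 0.33 for N2-C8. Within the two molecules it has a bond order of 1.39 for N4-N5, a bond order of 1.52 for C1-C8 and a bond order of 2.09 for N5-N2. Scaled to the whole path, N4-C1 has made 33% of its change in bond order, and N2-C8 has made 35% of its change in bond order. The motion across the saddle point is shared out as well: N4-C1 makes up 40% of the stretching of the two forming bonds in the imaginary mode, and N2-C8 makes up 60% of the stretching of the two forming bonds in the imaginary mode. On average the two forming bonds stand at 34% of their change in bond order at the transition state. The blind forecast that the transition state would be central does not hold: the transition state is early.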